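B: How high is the barrier of this step?

A: Here it is as drawn: `Fc1ccc(cc1)[C@@H](c1c([c:5]c(O)c(CC=C(C)C)c1O)OC[CH:8]=[CH2:2])c1c(c(C(=O)C)c(c(CC=C(C)C)c1O)O)O>>O=C(C)c1c(c([C@@H](c2ccc(F)cc2)c2c(O)c(c([c:5]3[CH2:2][CH:8]COc23)O)CC=C(C)C)c(O)c(c1O)CC=C(C)C)O`

The drawing shows a six-membered ring closure by an aryl radical on an allyl group.

B: Which bonds have to change?

A: C2-C5 forms, and C2-C8 falls to a single bond. No bond breaks in the drawing.

B: Who are the reacting atoms?

A: C5 is the ring carbon with the open valence. C2 is the terminal methylene of the allyl group, and C8 is its inner carbon. In the product the radical centre is drawn on C8.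

B: What sits next to C5?

A: One ring neighbour carries a hydroxyl group, the other the oxygen of the allyl ether. The new ring holds C5, that neighbour, the oxygen, the methylene, C8 and C2.

B: How close do C2 and C5 come at the saddle point, and what is left of the double bond there?

A: The computation returns C2-C5 at 2.32 Å at the saddle point, beside a C2-C8 separation of 1.35 Å in the transition state.

B: And on either side of it?

A: Against these stand C2-C8 measuring 1.32 Å at the path's reactant end, C2-C8 measuring 1.48 Å in the path's last minimum and C2-C5 measuring 1.51 Å at the end of the path.

B: Now the energy. On what terms?

A: For the energies, gas-phase free energy (low modes treated after Grimme, at 298 K and 1 atm) is meant, measured from the path's first minimum. Both energies and geometries were taken from the neural network potential OrbMol v2.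

B: So how high?

A: This step has a barrier of 9.3 kcal/mol. The barrier is that of a single starting conformer.

B: And where does the product lie?

A: This step carries a -35.7 kcal/mol reaction energy, between the path's two minima. The potential was fitted to ωB97M-V in def2-TZVPD.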